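Which bonds have to be made and broken when these two molecules react, `C/[N+:7]([O-:9])=[CH:8]/C#N.CCN(C)[C:2]#[N:4]>>CCN(C)[C:2]1=[N:4][C@H:8](C#N)[N:7](C)[O:9]1`?

Two bonds have to be made: C8-N4 and O9-C2. The step drawn here, read from left to right, is a 1,3-dipolar cycloaddition of a nitrone to a nitrile.

Take the nitrone, `C/[N+:7]([O-:9])=[CH:8]/C#N`, atom by atom. N7 carries a positive formal charge and has three neighbours: a methyl group, the oxygen O9, and C8, to which it is joined by a double bond. O9 carries the negative formal charge and has no other neighbour. C8 bears one hydrogen and a cyano group, and the triple bond of that cyano group stands unchanged on both sides of the arrow.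

The nitrile, `CCN(C)[C:2]#[N:4]`, has its triple bond between C2 and N4. C2 has one further neighbour, an amine nitrogen that bears a methyl group and an ethyl group. This nitrogen carries no label, and its groups are the same on both sides of the arrow. N4 is the terminal atom and bears nothing else.

Now read the arrow. No bond is drawn as breaking outright. O9, the oxygen end of the nitrone, forms its new bond to C2 of the nitrile, and C8, the carbon end, forms its new bond to N4. C8-N7 drops to a single bond. N4-C2 drops to a double bond. N7-O9 is drawn as a single bond on both sides. In the product, `CCN(C)[C:2]1=[N:4][C@H:8](C#N)[N:7](C)[O:9]1`, a ring closes through C2, N4, C8, N7 and O9, and the formal charges on N7 and O9 are gone from the drawing. C8, now bearing four different neighbours, is drawn as a stereocentre.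

Both barriers count from the separated molecules, at B3LYP-D3(BJ)/def2-SVP, with geometries and harmonic frequencies of that level, as ideal gases at 298.15 K and 1 atm each; in this class two molecules meet at the saddle point. Added here are the changes in zero-point energy and thermal enthalpy and the entropy term, which is minus the temperature times the change in entropy. A correction of +14.3 kcal/mol leads from 9.7 kcal/mol in electronic energy to 24.0 kcal/mol in free energy. The entropy term alone comes to +13.6 kcal/mol: at the saddle point two molecules move as one unit, and free motion has turned into vibration. 49 reactions counted for the class: a median correction of +14.1 kcal/mol, four in five between +13.5 kcal/mol and +14.8 kcal/mol; here it lies inside that range. Among these reactions a correction of +14.1 kcal/mol brought the electronic barrier to the one in free energy, within a margin of 0.7 kcal/mol, in at least four cases in five. This reaction's own sum, 23.8 kcal/mol, misses the computed 24.0 kcal/mol by 0.2 kcal/mol: inside the margin.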